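Bonds to make and break in `O=[S:8]1(=O)[CH2:5][CH:2]=[CH:1][C@H:7]1OC(F)(F)F>>O=[S:8]=O.FC(F)(F)O/[CH:7]=[CH:1]/[CH:2]=[CH2:5]`: C5-S8 and C7-S8 break, and both are bonds to the same sulfur. The step drawn here, read from left to right, is a cheletropic loss of sulfur dioxide from a 3-sulfolene to a diene.

The reactant `O=[S:8]1(=O)[CH2:5][CH:2]=[CH:1][C@H:7]1OC(F)(F)F` is a five-membered ring of S8, C5, C2, C1 and C7, with its double bond between C2 and C1. S8 carries two oxo oxygens besides its two ring carbons. C5 is a methylene with two hydrogens. C7 has one hydrogen, is a stereocentre as drawn, and bears the trifluoromethoxy group through that group's oxygen. The product side holds two separate molecules. `O=[S:8]=O` is sulfur dioxide: S8 with its two oxygens and no carbon partner. `[CH2:5]=[CH:2]/[CH:1]=[CH:7]/OC(F)(F)F` is the open-chain diene, with its four carbons in the row C5, C2, C1, C7. No pair of atoms unbonded in the reactant is bonded in the product. C7 has three partners in the diene and is no stereocentre there. C5-C2 rises to a double bond, with C5 as the methylene end of the chain. C1-C7 rises to a double bond, drawn E, with the oxygen on C7 and C2 on C1 on opposite sides. C2-C1 drops to a single bond.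

The geometries come from B3LYP-D3(BJ)/def2-SVP and stay the same at both levels; reaction energies are differences between the separate, relaxed molecules of the two sides; the energies are electronic, in the gas phase. From B3LYP-D3(BJ)/def2-SVP to ωB97M-V/def2-TZVP this step's reaction energy goes from 0.8 kcal/mol to 10.8 kcal/mol; the shift is +10.0 kcal/mol. In this class, with 493 steps counted, the shift has its median at +8.8 kcal/mol; +7.6 kcal/mol to +10.1 kcal/mol holds eight of ten; this step is among those counted and lies inside that span. As to a further step of the class, its reaction energy at B3LYP-D3(BJ)/def2-SVP plus 8.8 kcal/mol stands for the one at ωB97M-V/def2-TZVP; 1.3 kcal/mol is the margin, that span's farthest reach from its median; such a margin covers the move from one level to the other and says nothing of the error left at the second. On this step: 0.8 kcal/mol plus 8.8 kcal/mol gives 9.6 kcal/mol; at ωB97M-V/def2-TZVP the calculation gives 10.8 kcal/mol; the difference, 1.2 kcal/mol, is inside the margin.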